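In `C[C@@:3]1([CH:2]=O)[CH:1]=[CH:7][CH:5]=[C:6]1[N+](=O)[O-]` the ring carbon C3 carries a methyl group and a formyl group, whose carbon is C2. C3 has two neighbours in the ring. C1 bears a hydrogen atom and nothing else, and it is doubly bonded to C7. C6 bears the nitro group, and it is doubly bonded to C5. C7 and C5 are joined by a single bond, so the two double bonds of the ring form a diene that ends at the two neighbours of C3. The formyl carbon C2 can move from C3 to either of these neighbours, and C2-C3 breaks in both cases.

The path called the shift away from the group runs as `C[C@@:3]1([CH:2]=O)[CH:1]=[CH:7][CH:5]=[C:6]1[N+](=O)[O-]>>C[C:3]1=[C:6]([N+](=O)[O-])[CH:5]=[CH:7][C@H:1]1[CH:2]=O`. Here C2-C1 forms. C3-C6 rises to a double bond, C7-C5 rises to a double bond, C1-C7 drops to a single bond and C5-C6 drops to a single bond. The product `C[C:3]1=[C:6]([N+](=O)[O-])[CH:5]=[CH:7][C@H:1]1[CH:2]=O` has the nitro group on C6, now doubly bonded to C3, and C1 now carries the formyl group and a hydrogen atom. The rival path, the shift onto the substituted carbon, runs as `C[C@:3]1([CH:2]=O)[CH:1]=[CH:7][CH:5]=[C:6]1[N+](=O)[O-]>>C[C:3]1=[CH:1][CH:7]=[CH:5][C@@:6]1([N+](=O)[O-])[CH:2]=O`. This path is drawn from the mirror image of the reactant shown for the first path, but either enantiomer can take either path. Here C2-C6 forms. C3-C1 rises to a double bond, C5-C7 rises to a double bond, C6-C5 drops to a single bond and C7-C1 drops to a single bond. In the product `C[C:3]1=[CH:1][CH:7]=[CH:5][C@:6]1([CH:2]=O)[N+](=O)[O-]` C6 carries both the nitro group and the formyl group, and C3, with its methyl group, is doubly bonded to C1.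

From these structures the forecaster reasoned that the two paths would differ chiefly in what sits at the receiving carbon. The forecaster expected C1 to receive the formyl carbon unhindered. The forecaster reasoned that the nitro group would keep its conjugation with the ring on this path. It reasoned that the transition state would inherit much of that stabilisation. The forecaster argued that a bond at C6 would create a quaternary carbon bearing two electron-poor groups. It argued that the nitro group would be pushed out of conjugation with the developing diene. It reasoned that the electrophilic formyl carbon would have to bond to a terminus already depleted of electron density by the nitro group. The forecaster expected that the shift away from the group would have the lower barrier by a clear gap.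

The level is ωB97M-V/def2-TZVP//B3LYP-D3(BJ)/def2-SVP in the gas phase and the energies are given in electronic energy, unless something else is named; a barrier is counted from the reactant at its lowest located minimum. On the order of the barriers, the blind forecast that the shift away from the group path would have the lower barrier holds: the barrier in electronic energy above the reactant at its lowest located minimum at ωB97M-V/def2-TZVP//B3LYP-D3(BJ)/def2-SVP in the gas phase on the shift away from the group path, 14.7 kcal/mol, is lower than that on the shift onto the substituted carbon path, 17.5 kcal/mol. The blind forecast of 5.0 kcal/mol for the gap by which the shift away from the group path would lie below the other, both barriers taken in electronic energy above the reactant at its lowest located minimum at ωB97M-V/def2-TZVP//B3LYP-D3(BJ)/def2-SVP in the gas phase, came out 2.2 kcal/mol too large. Between the two saddle points, the barrier in electronic energy above the reactant at its lowest located minimum at ωB97M-V/def2-TZVP//B3LYP-D3(BJ)/def2-SVP in the gas phase of the shift away from the group path lies 2.8 kcal/mol below that of the shift onto the substituted carbon path. The shift away from the group path is favoured over the shift onto the substituted carbon path, of the paths computed.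

Which geometries carry these barriers? At each saddle point two distances matter, the one from C2 to its old partner C3 and the one to its new partner in the ring. In the path that ends at C1, C2-C1 at the transition state of the shift away from the group path, 1.91 Å, and C2-C3, 1.91 Å, are about the same. The other saddle point has lengths of 1.92 Å for C2-C6 and 1.95 Å for C2-C3 at the transition state of the shift onto the substituted carbon path. For the bond that breaks in both paths, C2-C3 at the transition state of the shift onto the substituted carbon path, 1.95 Å, is longer than that bond at the transition state of the shift away from the group path, 1.91 Å.

The distances can be set beside the progress of the bonds. For that progress, bond orders are Wiberg bond orders in the IAO basis, at B3LYP-D3(BJ)/def2-SVP. The two paths are about the same in the mean share of their change in bond order that the two forming and breaking bonds have made and the synchronicity, all at the transition state. On the position of the saddle point along each path, the transition state is central in both paths.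

Each path also has its own reaction energy, and the reaction energy in electronic energy between the separate, relaxed molecules of the two sides at ωB97M-V/def2-TZVP//B3LYP-D3(BJ)/def2-SVP in the gas phase on the shift away from the group path, -0.8 kcal/mol, is lower than that on the shift onto the substituted carbon path, 3.0 kcal/mol. The two saddle points have a second pair of barriers beside these: the barrier in electronic energy above the reactant at its lowest located minimum at B3LYP-D3(BJ)/def2-SVP in the gas phase on the shift away from the group path, 14.4 kcal/mol, is lower than that on the shift onto the substituted carbon path, 16.8 kcal/mol.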